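`CCC(C)(C)[C@@:7]1([Cl:4])[N:6]=[N:1]1`

Chlorine atom Cl4 and a carbon bearing two methyl groups and an ethyl group sit on C7, the reacting carbon of the step `CCC(C)(C)[C@@:7]1([Cl:4])[N:6]=[N:1]1>>CCC(C)(C)[C:7][Cl:4].[N:6]#[N:1]`. As drawn, from left to right, this step is a loss of dinitrogen from a diazirine to a carbene. The reactant `CCC(C)(C)[C:7]1([Cl:4])[N:6]=[N:1]1` contains a three-membered ring. C7, N6 and N1 make up this ring: N6 and N1 share a double bond, and each of them is singly bonded to C7. Neither nitrogen carries a substituent. The product side holds two separate molecules. One is the carbene `CCC(C)(C)[C:7][Cl:4]`, in which C7 has two bonds, one to Cl4 and one to the carbon bearing the methyl and ethyl groups. The other is dinitrogen, `[N:6]#[N:1]`. The bonds C7-N6 and C7-N1 are gone on the product side. N6-N1 rises to a triple bond. No bond joins two atoms that are unbonded in the reactant.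

All energies are electronic energies in the gas phase; both levels are run on one set of geometries, from B3LYP-D3(BJ)/def2-SVP; by reaction energy is meant the difference between the separate, relaxed molecules of the two sides. At B3LYP-D3(BJ)/def2-SVP this step's reaction energy is 17.0 kcal/mol; at B3LYP-D3(BJ)/def2-TZVP it is 8.5 kcal/mol; the shift is -8.5 kcal/mol. In this class, with 107 steps counted, the median shift is -7.9 kcal/mol and eight of ten fall between -8.5 kcal/mol and -7.2 kcal/mol; this step, one of those counted, lies at the lower end of that span. For a further step in this class, take 7.9 kcal/mol off the value at B3LYP-D3(BJ)/def2-SVP, and the result estimates its reaction energy at B3LYP-D3(BJ)/def2-TZVP, usually to within 0.7 kcal/mol, as far as that span reaches from the median; it is the shift's spread that the margin measures: how near either level comes to the true value is another matter. Worked on this step, 17.0 kcal/mol less 7.9 kcal/mol makes 9.1 kcal/mol, where B3LYP-D3(BJ)/def2-TZVP gives 8.5 kcal/mol; the difference, 0.6 kcal/mol, is inside the margin.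

How often such an estimate holds was counted on some computed cases of the class; for further cases it may hold less often.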